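Start from the drawn cation, `C=CC(=[OH+])C(=C)Br`, labelled `[OH+]=C([CH:4]=[CH2:7])[C:3](Br)=[CH2:9]`. The central carbon carries the oxygen with its hydrogen and the positive charge, and two arms leave it. One arm is C4, a carbon with one hydrogen, double-bonded to the methylene end C7. The other arm is C3, which bears the bromine and is double-bonded to the methylene end C9. The bromine therefore stands right next to the central carbon, on the inner atom of its arm, and the two methylene ends C7 and C9 are the atoms that meet.

The product as drawn is `OC1=[C:3](Br)[CH2:9][CH2:7][CH+:4]1`. C7-C9 forms, and a ring of five carbons closes: the central carbon, C3, C9, C7 and C4. C7-C4 drops to a single bond, and C3-C9 drops to a single bond. The oxygen now stands as a hydroxyl group on a carbon double-bonded to C3, and C4 carries the positive charge.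

The saddle point of this step and the minima on both sides were optimised at B3LYP-D3(BJ)/def2-SVP in the gas phase. Every other level here is a single point on those geometries. How high is the barrier to this ring closure? How far does that number differ from one level to the next, for a change of basis set and for a change of functional? And what is the reaction energy at each level? For these notes, energies are given in electronic energy at B3LYP-D3(BJ)/def2-SVP in the gas phase, unless something else is named, and a barrier is counted from the reactant at its lowest located minimum.

Shifts come ahead of the barriers themselves. Start with the dispersion term alone: at B3LYP-D3(BJ)/def2-SVP, in electronic energy, the D3(BJ) dispersion term moves the barrier, counted from the reactant at its lowest located minimum, by 1.0 kcal/mol, which counts as about the same. For a swap of basis set, set against B3LYP-D3(BJ)/def2-SVP, B3LYP-D3(BJ)/6-31G(d)//B3LYP-D3(BJ)/def2-SVP lowers the barrier, counted from the reactant at its lowest located minimum, by 1.3 kcal/mol, both in electronic energy in the gas phase. For another functional on the original basis set, set against B3LYP-D3(BJ)/def2-SVP, PBE0-D3(BJ)/def2-SVP//B3LYP-D3(BJ)/def2-SVP lowers the barrier, counted from the reactant at its lowest located minimum, by 1.9 kcal/mol, both in electronic energy in the gas phase. Staying with that functional and swapping the basis set, set against B3LYP-D3(BJ)/def2-SVP, PBE0-D3(BJ)/def2-TZVP//B3LYP-D3(BJ)/def2-SVP lowers the barrier, counted from the reactant at its lowest located minimum, by 3.1 kcal/mol, both in electronic energy in the gas phase. For a third functional, back on the original basis set, set against B3LYP-D3(BJ)/def2-SVP, ωB97X-D/def2-SVP//B3LYP-D3(BJ)/def2-SVP moves the barrier, counted from the reactant at its lowest located minimum, by 0.8 kcal/mol, which counts as about the same, both in electronic energy in the gas phase.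

Now the barriers themselves for the closure of C7-C9, in the same order of levels. In the calculation, with the saddle point and the minima on both sides kept as optimised at B3LYP-D3(BJ)/def2-SVP, the barrier in electronic energy above the reactant at its lowest located minimum in the gas phase comes to 19.7 kcal/mol at B3LYP-D3(BJ)/def2-SVP, 20.7 kcal/mol at B3LYP/def2-SVP, 18.5 kcal/mol at B3LYP-D3(BJ)/6-31G(d), 17.9 kcal/mol at PBE0-D3(BJ)/def2-SVP, 16.7 kcal/mol at PBE0-D3(BJ)/def2-TZVP and 20.5 kcal/mol at ωB97X-D/def2-SVP.

Next the reaction energies, from the open-chain cation to the five-membered ring, again level by level. The calculation has a reaction energy of -9.9 kcal/mol in electronic energy between the separate, relaxed molecules of the two sides at B3LYP-D3(BJ)/def2-SVP in the gas phase for the ring closure. The dispersion-free variant shows a reaction energy of -9.5 kcal/mol in electronic energy between the separate, relaxed molecules of the two sides at B3LYP/def2-SVP//B3LYP-D3(BJ)/def2-SVP in the gas phase. With the basis set swapped comes a reaction energy of -10.4 kcal/mol in electronic energy between the separate, relaxed molecules of the two sides at B3LYP-D3(BJ)/6-31G(d)//B3LYP-D3(BJ)/def2-SVP in the gas phase. The next functional brings a reaction energy of -16.2 kcal/mol in electronic energy between the separate, relaxed molecules of the two sides at PBE0-D3(BJ)/def2-SVP//B3LYP-D3(BJ)/def2-SVP in the gas phase. On its other basis set stands a reaction energy of -16.1 kcal/mol in electronic energy between the separate, relaxed molecules of the two sides at PBE0-D3(BJ)/def2-TZVP//B3LYP-D3(BJ)/def2-SVP in the gas phase. The third functional ends the list with a reaction energy of -13.1 kcal/mol in electronic energy between the separate, relaxed molecules of the two sides at ωB97X-D/def2-SVP//B3LYP-D3(BJ)/def2-SVP in the gas phase.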